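In which ring of atoms do the bonds change in `CO[B:6](OC)[CH2:7][CH:1]=[CH2:5].C[CH:8]=[O:2]>>CO[B:6](OC)[O:2][C@H:8](C)[CH2:5][CH:1]=[CH2:7]`? As drawn, from left to right, this step is an allylboration of an aldehyde. At the saddle point the reacting atoms form a ring of six, a boat, running B6, C7, C1, C5, C8, O2 and back to B6.

What does each molecule bring to that ring? The boron compound `[CH2:5]=[CH:1][CH2:7][B:6](OC)OC` has B6 carrying two methoxy groups and an allyl chain, joined through the methylene carbon C7. C1 is the middle carbon of that chain, and C5 is its terminal methylene, double-bonded to C1. The aldehyde `C[CH:8]=[O:2]` has a carbonyl group, with C8 double-bonded to O2, and C8 also bears a methyl group and a hydrogen.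

Which bonds change? C5-C8 forms between the terminal alkene carbon and the carbonyl carbon, B6-O2 forms between boron and the carbonyl oxygen, and C7-B6 breaks. C1-C5 drops to a single bond, C1-C7 rises to a double bond, and O2-C8 drops to a single bond.

What is new in the product? In `[CH2:7]=[CH:1][CH2:5][C@@H:8](C)[O:2][B:6](OC)OC`, C7 is the terminal methylene of the alkene, C8 is a stereocentre carrying O2 and C5, and B6 bears three oxygen atoms.

One level throughout, B3LYP-D3(BJ)/def2-SVP, geometries and harmonic frequencies included; 298.15 K, ideal gases at 1 atm each; in this class two molecules meet at the saddle point; each barrier is taken from the separated molecules. The Gibbs free energy of activation is the electronic barrier plus the changes in zero-point energy and thermal enthalpy, plus the entropy term, which is minus the temperature times the change in entropy.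

+16.4 kcal/mol: that is the correction of this step, whose barrier is 6.1 kcal/mol in electronic energy and 22.5 kcal/mol in free energy. At the saddle point the two partners travel and tumble as one body; the free motion that is lost shows in the entropy term, +15.9 kcal/mol by itself.

In the 56 steps counted for this class the median correction is +17.2 kcal/mol, four in five from +16.3 kcal/mol to +18.2 kcal/mol; this step's correction lies inside that range. An estimate for a further step of the class: its electronic barrier and 17.2 kcal/mol on top, give or take 1.0 kcal/mol; at least four counted steps in five bear that out. Checked on this step itself: 23.3 kcal/mol from the rule, 22.5 kcal/mol from the calculation, a distance of 0.8 kcal/mol, inside the margin.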